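How high is the barrier in this step? The step is drawn here: `[RhH2+:6]<-1<-2(<-[P:5](C)(c3c(cccc3)[P:3]2(C)C)C)(<-[OH]C)<-[CH:4](=[CH2:1]1)CSC(n1c2ccccc2nc1)=S>>[RhH+:6]<-1([C@@H:4](CSC(=S)n2c3ccccc3nc2)[CH3:1])(<-[OH]C)<-[P:3](c2ccccc2[P:5]1(C)C)(C)C` An arrow marks a ligand atom that lends electrons to the metal, and arrows from neighbouring carbons stand together for one side-on hold. As drawn, the step is an insertion of an alkene into one rhodium-hydrogen bond of a cationic dihydride. In the starting complex Rh6 bears bis(dimethylphosphino)benzene and methanol. The alkene C4-C1 also sits on Rh6, beside H6, and C4 carries a methylene joined through sulfur to a thiocarbonyl carbon on a benzimidazole nitrogen. The complex is a cation with one charge, taken without a counterion. The origin of the energies and geometries is OrbMol v2, which is a neural network potential.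

The forecast was made with the kind of step, the drawing and a short note on the start in hand, and with no number. The forecaster took the cationic trivalent rhodium, with its strongly donating diphosphine and weakly held methanol, to hold the alkene only loosely, and judged the hydrides loosened by the ligands opposite them. The alkene seemed already in place, which pointed to an easy step. H6 was to pass to the terminal C1 while Rh6 kept C4, where the small methyl groups on phosphorus left room, and the electrophilic alkene and the sulfur substituent both seemed to help hydride delivery. Against this, the forecaster counted a cost for the secondary alkyl and the lost hold on the alkene, and saw that an agostic contact in the product could limit how far the barrier dropped. Gas-phase electronic energies without entropy also tended to give small barriers for such steps. The saddle point was pictured as early to middling, with H6 still firmly on Rh6.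

One arrangement of the ligands was computed. The alkene starts lined up with the bond from Rh6 to H6, so no turn is in the barrier. OrbMol v2 imitates ωB97M-V/def2-TZVPD, and a small network taught at that level on like steps corrected the electronic energies. Electronic energies contain no zero-point energy, while a hydrogen moves in this step. Values are gas-phase electronic energy, counted from the starting minimum. The calculation gives an activation barrier of 4.9 kcal/mol. One initial conformer lies behind the barrier. The forecast of 7.0 kcal/mol for the barrier turned out 2.1 kcal/mol too high. The end lies at -0.2 kcal/mol against the start, which counts as level.

C1-H6 forms, and Rh6-H6 and Rh6-C1 pass into an agostic contact. In the starting form Rh6-H6 is 1.59 Å, at the top of the barrier 1.63 Å, in the final form 1.86 Å. For Rh6-H6 in the transition state the guess was 1.66 Å, 0.03 Å too long. Rh6-C1 is 2.27 Å in the starting form, 2.25 Å at the top of the barrier and 2.33 Å in the final form. C4-C1 moves from 1.37 Å through 1.42 Å at the top of the barrier to 1.49 Å. Rh6-C4 moves from 2.15 Å at the top of the barrier to 2.06 Å in the final form. At the top of the barrier Rh6-P3 stands at 2.32 Å; it is 2.37 Å in the starting form and 2.23 Å in the final form. Rh6-P5 stands at 2.30 Å at the top of the barrier, against 2.25 Å in the starting form and 2.35 Å in the final form. The angle Rh6-H6-C1 goes from 70° in the starting form to about 90° at the top of the barrier and to 97° in the final form. C1-H6 is 1.19 Å in the final form. No length is given for C1-H6 at the saddle point, where the method is less sure. At the end H6 and C1 are held by Rh6 in an agostic contact that is not drawn.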